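What has to happen at the atoms of `O[CH2:1][O:7][N:8]=[O:9]>>O[CH2:1][N+:8](=[O:9])[O-:7]`, and how far does the barrier of this step depend on the kind of calculation?

C1-N8 has to be made and C1-O7 has to be broken. The bonds that change in this step: a carbon-nitrogen bond forms and a carbon-oxygen bond breaks; the members of its class, steps that start from one molecule, drawn from two public data sets and recomputed here, share this pattern. In the steps of one class the same bonds change and the same ones share an atom; the members have at most 10 non-hydrogen atoms.

Take the reactant `[O:9]=[N:8][O:7][CH2:1]O` atom by atom. It is an open chain, a nitrite ester of a hydroxymethyl group, with five non-hydrogen atoms: four of them are labelled, and the fifth is the hydroxyl oxygen on C1. The labelled atoms are bonded in the order C1, O7, N8, O9. C1 is a methylene carbon carrying two hydrogens, the hydroxyl group and O7. O7 is the bridging oxygen, with single bonds to C1 and to N8. N8 is neutral as drawn, and it has a double bond to the terminal oxygen O9. No atom of the reactant carries a formal charge. Reactant and product are isomers, and the carbon has to pass from O7 to its neighbour N8, one atom along the chain. At the saddle point three of the four labelled atoms form a ring, C1, O7 and N8, and O9 lies outside it. The product `[O:9]=[N+:8]([O-:7])[CH2:1]O` is a nitro compound with C1-N8 as its new bond: N8 now bears a formal positive charge and three neighbours, and O7 is a terminal oxygen with a formal negative charge.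

Counted from the minimum at the reactant end of the path: electronic energies, gas phase, geometries from B3LYP-D3(BJ)/def2-SVP throughout. The barrier of this step: 61.9 kcal/mol at M06-2X/def2-TZVP; 58.3 kcal/mol at ωB97M-V/def2-TZVP; the move, -3.6 kcal/mol. The 120 steps of its class computed alike show -2.3 kcal/mol in the median for that change, eight of ten between -3.1 kcal/mol and -0.2 kcal/mol: this step lies under the lower end of that span. What carries over to a next step computed alike is the barrier at M06-2X/def2-TZVP plus the class's median, with an allowance of 2.1 kcal/mol, as an estimate of the barrier at ωB97M-V/def2-TZVP: eight of ten or more of the counted steps lay inside. With nothing added this step's barriers at M06-2X/def2-TZVP and at ωB97M-V/def2-TZVP lie 3.6 kcal/mol apart; adding the median gives 59.6 kcal/mol and leaves 1.3 kcal/mol: within the allowance; the allowance is the greater distance from the median to an end of the span, so a step past the end nearer the median may still lie within it. The 120 steps counted include this step.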